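How high is the barrier when a ruthenium hydride reduces a hindered methyl ketone? Here is the step, with its atoms labelled:

`CC(C)[C@H]1CC[C@](C)(O)[C@H]2CC[C@@H]([C:6](C)=[O:4])[C@H]12.[RuH:3]<-1<-2<-3<-4<-5<-6([N](CC[NH2:5]6)S(C)(=O)=O)<-[cH]6[c]5([cH]1[c]4([cH]2[c]63C)C)C>>CC(C)[C@H]1CC[C@](C)(O)[C@H]2CC[C@@H]([C@H:6](C)[OH:4])[C@H]12.[Ru:3]<-1<-2<-3<-4<-56([NH:5]CC[N]6S(=O)(C)=O)<-[c]6([cH]5[c]1([cH]2[c]3([cH]64)C)C)C`

The drawing shows a transfer of two hydrogens, one from ruthenium and one from nitrogen, to a carbonyl group. As the drawing has it, C6-H3 and O4-H5 form, and Ru3-H3 and N5-H5 break. The energies and structures were obtained with OrbMol v2, which is a neural network potential. At the start Ru3 bears mesitylene and a mesylated ethylenediamine. C6 is the carbonyl carbon of an acetyl group, O4 is its oxygen, and that acetyl group sits on the five-membered ring of a fused pair of rings. The six-membered ring of the pair carries an isopropyl group and a tertiary alcohol. At the start and at the end the two molecules lie together as one complex.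

The forecaster had the drawing, the kind of step, the method and a note on the starting form, and no number. The forecaster judged C6 a hindered, electron-rich aliphatic centre, with no aryl or withdrawing group to stabilise the developing alkoxide, and it took the ketone for a modest hydride acceptor. It reasoned that the mesitylene ring made H3 fairly hydridic, while the sulfonyl group pulled density from the metal and acidified H5, and it judged that these effects partly cancelled. It expected a concerted but asynchronous step, with the hydride moving first while O4 was held by a hydrogen bond to H5, and the proton following almost without cost after the saddle point. It reasoned that the reactant form, a minimum probably already hydrogen-bonded, left a small to moderate barrier. It judged the product form, an unsaturated metal with an amide stabilised by donation from nitrogen plus a hydrogen-bonded alcohol, mildly uphill. From that it expected a somewhat late saddle point, with Ru3-H3 stretched modestly.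

Now to what the calculation found, geometry first. Ru3-H3 stands at 1.90 Å in the transition structure, and at the saddle point C6-H3 comes to 1.30 Å. At the transition state N5-H5 is 1.15 Å, and at the transition state O4-H5 comes to 1.36 Å. At the transition state O4-C6 is 1.31 Å, and Ru3-N5 is 2.09 Å at the transition state. The angle Ru3-H3-C6 measures 139° at the transition state, and at the transition state the angle N5-H5-O4 comes to 164°. The guess of 1.74 Å for Ru3-H3 in the transition state proved 0.16 Å too short, and the guess for C6-H3 in the transition structure, 1.50 Å, lay 0.20 Å too long. A stop on the way, at an ion pair in which only the hydride has moved, is not ruled out by this method, and it would mean a second saddle point. No bond lengths are given for the start and the end, as too few were checked.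

OrbMol v2 approximates ωB97M-V/def2-TZVPD, and a small network trained at that level on similar steps corrected its electronic energies. Zero-point energy is not part of the electronic energies, and a hydrogen moves in this step. Energies are gas-phase electronic energy, counted from the starting form. The calculation finds an activation barrier of 23.4 kcal/mol and 17.0 kcal/mol for the reverse step. Only one starting conformer and arrangement of the partners was followed. The step ends 6.4 kcal/mol above its start. For the barrier the forecast stood at 11.0 kcal/mol, 12.4 kcal/mol too low, and for the end minus the start the guess came to 4.0 kcal/mol, 2.4 kcal/mol too low.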